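The forecaster had the drawn structures in front of it, the bonds that change, and the method to be used. It had no energy, no distance and no bond order from the calculation.

The starting material is `[H]/N=C(/N)OC=C`, or with its labels `[H]/N=[C:4](\[O:6][CH:9]=C)[NH2:1]`. The central carbon C4 carries three heteroatoms: an imine nitrogen, the amino nitrogen N1, and the oxygen O6. O6 is joined in turn to the vinyl carbon C9. The products are `N=[C:4]=[O:6]` and `C=[CH:9][NH2:1]`. To get there, N1-C9 forms. C9-O6 breaks. C4-N1 breaks. C4-O6 is drawn single in the starting material and rises to a double bond in `N=[C:4]=[O:6]`. In plain terms, the vinyl group moves from oxygen to nitrogen, and the nitrogen leaves C4 with it. The reacting atoms N1, C4, O6 and C9 make a ring of four atoms at the transition state.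

The forecaster reasoned that an exchange of bonds across four centres should be electronically unfavourable when done in one go. It thought that the lone pair on N1 could attack the vinyl carbon, and that the imine nitrogen on C4 could steady the developing cumulated system. Even with that help, it expected a barrier above what ordinary pericyclic reactions need. On the distances, the forecaster argued that C9-O6 should be stretched at the saddle point but should still be present, since the new bond to nitrogen would have to be there in part to pay for it. It expected N1-C9 to be the longer of the two, because N1 would still be tied to C4 and would be constrained by the ring. On the position of the saddle point, the forecaster judged that the driving force would be neither small nor great. With one bond forming and two breaking, it expected the saddle point to lie midway along the path.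

Now to the optimised structures, beginning with geometry. The new bond to nitrogen is the one that ends up in the vinylamine, where the calculation has N1-C9 at 1.38 Å at the product end of the path. At the saddle point the computed structure shows N1-C9 at 1.77 Å at the transition state. On this distance, the forecast of 2.08 Å for N1-C9 is 0.31 Å longer than the calculated value.

The bond from the vinyl carbon to oxygen starts out as C9-O6 at 1.37 Å at the reactant end of the path. The saddle point has C9-O6 at 1.75 Å at the transition state. The forecast of 1.98 Å for C9-O6 is 0.23 Å longer than the calculated value.

The third bond of the exchange is the one that frees the nitrogen from the central carbon. The calculation finds C4-N1 at 1.38 Å at the reactant end of the path and then C4-N1 at 1.47 Å at the transition state.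

Lengths tell where the atoms are; bond orders tell how much bonding is left. For what comes next, bond orders are Wiberg bond orders in the IAO basis and charges are IAO charges. The saddle point carries N1-C9 with a bond order of 0.59 at the transition state and C9-O6 with a bond order of 0.52. On the other side of the ring sit C4-N1 with a bond order of 0.88 and C4-O6 with a bond order of 1.22. Set against the whole change of each bond, N1-C9 stands at 50% of its change in bond order, and C9-O6 stands at 49% of its change in bond order. For the bond to the central carbon, C4-N1 stands at 22% of its change in bond order. As to the sequence, along the path N1-C9 and C9-O6 change together, and along the path C4-N1 lags behind N1-C9. The path runs in one stage. The charges on the two heteroatoms of the ring can be followed as well: oxygen goes from O6 with a charge of -0.32 e at the reactant end of the path to O6 with a charge of -0.44 e at the transition state. Nitrogen goes from N1 with a charge of -0.51 e at the reactant end of the path to N1 with a charge of -0.34 e at the transition state.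

How far along is the saddle point as a whole? On average the three forming and breaking bonds stand at 40% of their change in bond order. Regarding its place on the path, the blind forecast that the transition state would be central holds: this is a central transition state.

That leaves the energies. A word on convention: what follows is electronic energy at B3LYP-D3(BJ)/def2-SVP in the gas phase wherever nothing else is named, with each barrier counted from the minimum at the reactant end of the path. Between starting material and the two fragments the computation yields a reaction energy in electronic energy between the minima at the two ends of the path at B3LYP-D3(BJ)/def2-SVP in the gas phase that comes to -4.7 kcal/mol. Getting over the four-atom ring costs a barrier of 57.3 kcal/mol in electronic energy above the minimum at the reactant end of the path at B3LYP-D3(BJ)/def2-SVP in the gas phase. For this height, the blind forecast of 45.0 kcal/mol for the barrier in electronic energy above the minimum at the reactant end of the path at B3LYP-D3(BJ)/def2-SVP in the gas phase lies 12.3 kcal/mol under the calculated value.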